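How do the bonds change in `O[C@:9]12C[C@H]1[O:4][CH2:6]2>>O[C@@H:9]1C[C@H]1[O+:4]=[CH-:6]`, and how high is the barrier?

Start with the bonds that have to be made and broken: C9-H6 has to form, and C6-H6 and C9-C6 have to break. The class of this step gathers steps that start from one molecule, drawn from two public data sets and recomputed at one level, in each of which, as here, a carbon-hydrogen bond forms, a carbon-carbon bond breaks, a carbon-hydrogen bond breaks and a carbon-oxygen single bond becomes a double bond. In the steps of one class the same bonds change and the same ones share an atom; the members have at most 10 non-hydrogen atoms.

Now read the reactant from the drawing. It is a bicyclic alcohol with five ring atoms: a three-membered ring of carbons and a four-membered ring that holds O4, and the two rings share one carbon-carbon bond. That shared bond joins C9 to a ring carbon bearing one hydrogen, and O4 is bonded to that same carbon. The third carbon of the three-membered ring is a methylene group. C9 carries the hydroxyl group and has no hydrogen of its own. C6 is a second methylene carbon, standing between C9 and O4, and H6 is one of its two hydrogens. The C9-C6 bond is a side of the four-membered ring, so that ring opens when this bond breaks. At the saddle point three of the four named atoms form a ring, and the other labelled atom lies outside it. In the product O4-C6 rises to a double bond, drawn with a formal positive charge on O4 and a formal negative charge on C6, which keeps one hydrogen, and C9 now bears the former H6 beside its hydroxyl group.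

One level throughout, B3LYP-D3(BJ)/def2-SVP, geometries and harmonic frequencies included; 298.15 K, an ideal gas at 1 atm; in this class one molecule passes through the saddle point; each barrier is taken from the minimum at the reactant end of the path. To reach a free energy of activation the electronic barrier is corrected for zero-point energy, for thermal enthalpy and, through minus the temperature times its change, for entropy. In free energy the barrier of this step reads 78.7 kcal/mol, in electronic energy 82.9 kcal/mol: they differ by the correction, -4.2 kcal/mol. The entropy term alone comes to -0.2 kcal/mol: a single molecule keeps its translation and nearly all its rotation on the way to the saddle point. 199 steps counted for the class: a median correction of -4.2 kcal/mol, four in five between -6.1 kcal/mol and -3.2 kcal/mol; this step's correction lies inside that range. A margin of 1.9 kcal/mol around the electronic barrier less 4.2 kcal/mol took in at least four in five of these steps: keep it for a further step. Checked on this step itself: 78.7 kcal/mol from the rule, 78.7 kcal/mol from the calculation, a distance of 0.0 kcal/mol, inside the margin.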